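Which bonds change when this azide meets this alkene, and how high is the barrier?

Begin with the ring in which the bonds change, and read its atoms off the reaction as drawn: `N#CC[N:5]=[N+:4]=[N-:9].CC(C)C[CH:1]=[CH2:7]>>CC(C)C[C@@H:1]1[N:9]=[N:4][N:5](CC#N)[CH2:7]1`. At the saddle point the reacting atoms form a ring of five atoms, and going round it you meet N5, N4, N9, C1 and C7, with C7 closing the circuit at N5.

Three of those atoms come from the azide. N5 is the nitrogen that carries the cyanomethyl group. N4 is the middle nitrogen, drawn with a formal positive charge. N9 is the terminal nitrogen, drawn with a formal negative charge. The other two atoms come from the alkene. C1 is the carbon that carries the isobutyl group, and C7 is the methylene end.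

Now read across the arrow. The labels pair N5 with C7 and N9 with C1, which means each end of the azide chain meets one end of the alkene. N5-C7 forms, and N9-C1 forms. C7-C1 drops to a single bond, and it stays in the product as one side of the new ring. N5-N4 drops to a single bond as well. In the product, N4 and N9 are joined by a double bond, and no atom bears a formal charge.

Look at the two substituted atoms on the right. N5 now has three single bonds: to N4, to C7 and to the cyanomethyl group. C1 has become a stereocentre, drawn with one defined configuration, and it holds a hydrogen, the isobutyl group, N9 and C7.

The cyano group and the isobutyl group keep all their bonds as drawn. No hydrogen changes place, and every atom of the two reactants stands in the one product.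

No structure was relaxed in a solvent: each number there rests on single points at the gas-phase geometries and is set against the gas phase; energies are electronic, at B3LYP-D3(BJ)/def2-SVP, the barrier counted from the complex of the two partners; 0.5 kcal/mol or less counts as about the same.

The calculation finds a barrier of 17.1 kcal/mol in the gas phase.

With the conductor-like model, acetonitrile raises the barrier by 0.6 kcal/mol; toluene raises it by 0.4 kcal/mol: the second counts as about the same as in the gas phase.

With SMD, acetonitrile leaves the barrier unchanged to the tenth of a kcal/mol; toluene lowers it by 0.3 kcal/mol: both count as about the same as in the gas phase.

Between the conductor-like model and SMD the barrier differs most for toluene: by 0.7 kcal/mol, SMD's being the lower.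

Charges are IAO charges.

The labelled atoms are the azide's N5, N4 and N9 and the alkene's C1 and C7; N5-C7 forms, N9-C1 forms, N5-N4 drops to a single bond and C7-C1 drops to a single bond.

The labelled atoms bear 0.29 e less charge, whatever its sign, at the transition state than at the reactant end of the path.

Of every 100 of the 7,221 steps computed alike whose labelled atoms bear over 0.10 e less charge, signs aside, at the transition state, acetonitrile in the conductor-like model lowers the barrier in 31, leaves it about the same in 37 and raises it in 32: this step is one of the 32 with the higher barrier; in SMD acetonitrile leaves this step's barrier about the same.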